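How high is the barrier for this ring to leave its chair? The drawing answers first with its atoms: `O=C(N(c1ccccc1)c1ccccc1)[CH2:7][N:2]1[CH2:1][CH2:3][N:8]([C@@H:5](c2ccccc2)c2ccc(Cl)cc2Cl)[CH2:4][CH2:6]1`

The ring runs C1-C3-N8-C4-C6-N2, and these ring atoms are the moving part. N8 carries C5, which bears a phenyl ring and a dichlorophenyl ring. N2 carries C7, a methylene joined to the carbonyl carbon of a diphenyl amide. No bond forms or breaks: this is a piperazine ring leaving its chair. The two ring nitrogens sit opposite each other, with C5 and C7 at the far ends of the molecule. The neural network potential OrbMol v2 yielded both geometries and energies. In the chair, C5 on N8 is equatorial and C7 on N2 is equatorial. The two minima are a chair and a twist-boat.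

A forecaster reasoned from the drawing alone and began by taking C1, C3, C4 and C6 as ordinary methylene carbons, which made this a saturated six-membered ring passing out of its chair through a crest where several ring torsions eclipsed together. The forecaster judged that N2 and N8, carrying no axial hydrogens and flattening easily, together with the shorter carbon-nitrogen bonds, left torsional strain at the crest similar to that of the all-carbon ring or slightly lower. In the twist-boat, the forecaster noted, the lone pairs on N2 and N8 lay closer together than in the chair, which added a small penalty. C5 looked bulky enough to stay pseudo-equatorial and rotate away from C3 and C4, and the ortho chlorine stiffened that side, which added a little to the crest. C7 with its diphenyl amide seemed flexible enough to follow the ring at little cost. The aromatic rings at both ends appeared able to gain some dispersion contact in the twist-boat, but the long distance promised only a slight lowering of the end state. On these grounds the forecaster committed to a crest and an endpoint only a little removed from those of the plain saturated ring.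

Numbers mean gas-phase electronic energy, counted from the starting minimum, except where stated. The computation returns a saddle point 14.2 kcal/mol above the start in electronic energy and a barrier of 14.0 kcal/mol in free energy at 298 K, low modes treated after Grimme. The barrier comes from one starting conformer. For the barrier in electronic energy the forecast stood at 10.5 kcal/mol, 3.7 kcal/mol too low. The step ends 9.6 kcal/mol above its start in electronic energy. The free energy of the step at 298 K comes to 9.4 kcal/mol. On the end minus the start in electronic energy the forecaster named 5.5 kcal/mol, which is 4.1 kcal/mol too low. The profile also gives 4.6 kcal/mol in electronic energy for the reverse step. The ring's puckering amplitude reads 0.57 Å at the top of the barrier, against 0.58 Å in the chair and 0.75 Å in the twist-boat. At the top of the barrier the angle sum at N8 comes to 350°; it is about 340° in the chair and about 345° in the twist-boat. The potential approximates ωB97M-V/def2-TZVPD. The total of the bond angles around N2 moves from about 340° through 346° at the top of the barrier to about 345°. This is the first leg of a ring inversion; the way on to the other chair was not computed.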